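In `C=CC[N+:5](=[CH2:1])[O-:4].Br[C:9]#[CH:8]>>C=CC[N:5]1[CH2:1][CH:8]=[C:9](Br)[O:4]1` two bonds have to be made, C1-C8 and O4-C9, and none has to be broken outright. The step drawn here, read from left to right, is a 1,3-dipolar cycloaddition of a nitrone to an alkyne. The nitrone `C=CC[N+:5](=[CH2:1])[O-:4]` carries a formal plus charge on N5 and a formal minus charge on O4; N5 also bears an allyl group and is double-bonded to C1, a methylene end. The alkyne `[CH:8]#[C:9]Br` is bromoacetylene: C9 holds the bromine, C8 holds one hydrogen, and the two share a triple bond. On the product side stands one molecule, `C=CC[N:5]1[CH2:1][CH:8]=[C:9](Br)[O:4]1`, a neutral five-membered ring with nitrogen and oxygen next to each other. C1-N5 drops to a single bond. C8-C9 drops from a triple to a double bond, the one double bond of the ring. The bromine now stands on a ring carbon that carries O4, and the hydrogen-bearing C8 stands next to the methylene carbon C1. The energies are electronic, in the gas phase; one set of geometries, optimised at B3LYP-D3(BJ)/def2-SVP, serves both levels; by reaction energy is meant the difference between the separate, relaxed molecules of the two sides. The reaction energy of this step is -53.7 kcal/mol at M06-2X/def2-TZVP, -56.3 kcal/mol at ωB97M-V/def2-TZVP, a shift of -2.6 kcal/mol. Within the class, over 416 counted steps, the median shift is -2.8 kcal/mol and eight of ten fall between -3.7 kcal/mol and -1.9 kcal/mol; this step, one of those counted, lies inside that span. With a further step of this class in hand, the reaction energy at ωB97M-V/def2-TZVP is estimated as the one at M06-2X/def2-TZVP less 2.8 kcal/mol, allowing 0.9 kcal/mol (how far that span reaches from its median); it is the shift's spread that the margin measures: how near either level comes to the true value is another matter. On this step: -53.7 kcal/mol less 2.8 kcal/mol gives -56.5 kcal/mol, where ωB97M-V/def2-TZVP gives -56.3 kcal/mol; the difference, 0.2 kcal/mol, is inside the margin.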